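`COc1ccccc1[CH2:2][CH2:5][S@@:6](C)=[O:3]`

The bonds to be made and broken, H2-O3 on the one side and H2-C2 and C5-S6 on the other, are read from the reaction as drawn: `COc1ccccc1[CH2:2][CH2:5][S@@:6](C)=[O:3]>>COc1ccccc1[CH:2]=[CH2:5].C[S:6][OH:3]`. As drawn, from left to right, this step is a sulfoxide syn elimination. The left side is a single molecule, the sulfoxide `COc1ccccc1[CH2:2][CH2:5][S@@:6](C)=[O:3]`. Its benzene ring carries a methoxy group and, on the neighbouring ring carbon, a two-carbon chain. C2 is the chain carbon joined to the ring; besides the ring and C5 it bears two hydrogens, one of them H2. C5 is a methylene carbon between C2 and S6. S6 bears a methyl group and O3, the sulfur-oxygen link is drawn double, and S6 is drawn as a stereocentre. The right side holds two molecules. One is the alkene `[CH2:5]=[CH:2]c1ccccc1OC`, with one hydrogen on C2 and a terminal methylene at C5. The other is methanesulfenic acid, `C[S:6][OH:3]`. H2-C2 breaks, and H2 passes to O3, where H2-O3 forms. C5-S6 breaks, and this cut separates the two product molecules. C2-C5 rises to a double bond. The sulfur-oxygen link is drawn single in the acid, where S6 carries the methyl group and O3 and is drawn with no stereocentre. One set of geometries, optimised at B3LYP-D3(BJ)/def2-SVP, serves both levels; a reaction energy is the difference between the separate, relaxed molecules of the two sides; the energies are electronic, in the gas phase. At B3LYP-D3(BJ)/def2-SVP this step's reaction energy is 12.2 kcal/mol; at B3LYP-D3(BJ)/def2-TZVP it is 18.2 kcal/mol: the reaction energy shifts by +6.0 kcal/mol. Within the class, over 87 counted steps, the shift has a median of +5.3 kcal/mol, eight of ten from +2.9 kcal/mol to +6.2 kcal/mol; this step, one of those counted, lies inside that span. Given a further step of the class, the reaction energy at B3LYP-D3(BJ)/def2-TZVP is estimated as the one at B3LYP-D3(BJ)/def2-SVP plus 5.3 kcal/mol, usually to within 2.4 kcal/mol (how far that span reaches from its median); what the margin covers is the shift's spread among the counted steps, not the error of either level. Applied to this step, the rule turns 12.2 kcal/mol into 17.5 kcal/mol (plus 5.3 kcal/mol), where B3LYP-D3(BJ)/def2-TZVP gives 18.2 kcal/mol, a gap of 0.7 kcal/mol, inside the margin.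

How often such an estimate holds was counted on some computed cases of the class; for further cases it may hold less often.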